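The forecaster had the structures and the changing bonds to look at, and no number from the calculation. The step as drawn: `[O:2]=[C:4](C)[O:1][C@@H:6]([CH2:9]Oc1cc2c(c(=O)c(c(C)o2)-c2ccccc2)cc1)CNC(C)C>>[O:1]=[C:4](C)[OH:2].O(c1ccc2c(c(c(C)oc2c1)-c1ccccc1)=O)/[CH:9]=[CH:6]\CNC(C)C`. The reaction is a loss of acetic acid from an acetate.

Reading the drawing: O1 joins C6 to the acetyl carbon C4, and O2 is the carbonyl oxygen on C4. C9 carries H9 and the aryloxy oxygen, and C6 bears the aminomethyl arm. O2-H9 forms, and O1-C6 and C9-H9 break. C4-O2 becomes single, C4-O1 rises to a double bond, and C6-C9 rises to a double bond.

The forecaster pictured O2 taking H9 from C9 in a cyclic transition state. It reasoned that the carbon-oxygen bond should stretch ahead of the proton transfer. C6 should then carry some cationic character. The forecaster thought the secondary centre at C6 should lower the barrier somewhat. It argued that the aryloxy oxygen and the aminomethyl arm should withdraw electron density and disfavour positive charge at C6. The oxygen on C9 was thought to stabilise the developing double bond of the enol ether. The aryl ring was expected to make H9 slightly more acidic. The forecaster judged that these effects should roughly cancel. A weak contact between the amine hydrogen and the ester could add a little. Lost zero-point energy in the moving hydrogen should take a little off. The forecaster expected the tight ring to cost only modest entropy. From all this it guessed a barrier. The forecaster expected a strongly stretched O1-C6 in the transition state. It expected H9 to lie between C9 and O2, somewhat nearer O2.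

Now the calculation. Both geometries and energies were computed with a neural network potential named OrbMol v2. The potential imitates ωB97M-V with def2-TZVPD. Every electronic energy includes a correction from a small network trained on related steps at the potential's target DFT level. Convention for these notes: the zero is the minimum on the reactant side, in gas-phase free energy (298 K and 1 atm, low modes after Grimme).

The height of the step comes out as a 45.7 kcal/mol barrier. The blind guess of 45.0 kcal/mol for the barrier proved 0.7 kcal/mol too low. The balance of the step is a 2.8 kcal/mol reaction energy from the first minimum to the last, with the products together as one complex. The barrier rests on a single starting conformer.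

Next, how far the bonds have changed. Bond orders are of Wiberg's kind, by GFN2-xTB. The three bonds with hydrogen or the leaving oxygen come to an O1-C6 bond order of 0.30 in the transition structure, a C9-H9 bond order of 0.46 and an O2-H9 bond order of 0.36. Around C4 the calculation gives a C4-O2 bond order of 1.41 and a C4-O1 bond order of 1.48. Between the two carbons of the enol ether stands a C6-C9 bond order of 1.36.

Lengths give the same picture in ångström. The optimised structure on the left of the step has O1-C6 of length 1.44 Å at the start of the path and C9-H9 measuring 1.09 Å at the reactant end of the path. Against that stands O1-C6 measuring 2.05 Å at the saddle point. The forecast of 2.12 Å for O1-C6 ended up 0.07 Å too long. On the carbon side of the moving hydrogen, the computation yields C9-H9 measuring 1.30 Å at the saddle point. In acetic acid the computed structure has O2-H9 measuring 1.00 Å at the product end of the path, against O2-H9 measuring 1.32 Å at the transition state. The forecast of 1.29 Å for O2-H9 turned out 0.03 Å too short. Not drawn is a hydrogen bond at the end, from the former H9 to a nitrogen. The thermal terms come from the potential without the correction.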